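Let us put the two partners on the board, `[N-:7]=[N+:2]=[O:6]` and `C[Si](C)(C)CC[C:8]#[CH:4]`. Look at the alkyne to begin with. C4 carries only its hydrogen. C8 carries the chain: two methylene groups in a row, and then silicon with its three methyl groups. The silicon stands two carbons away from C8. Now the other partner. It is a row of three atoms with N2 in the middle, bearing the formal positive charge. N7 at one end bears the formal negative charge, and O6 sits at the other end with no formal charge.

Both ends of that row have to bond to the two alkyne carbons, and we can draw this in two ways. Each way closes a ring of five atoms. One way runs `[N-:7]=[N+:2]=[O:6].C[Si](C)(C)CC[C:8]#[CH:4]>>C[Si](C)(C)CC[c:8]1[o:6][n:2][n:7][cH:4]1`. O6-C8 forms, N7-C4 forms, and the ring that closes is `C[Si](C)(C)CCc1cnno1`. We call this the substituted carbon at oxygen path, after the carbon that bears the chain. The other way crosses the ends over and runs `[N-:7]=[N+:2]=[O:6].C[Si](C)(C)CC[C:8]#[CH:4]>>C[Si](C)(C)CC[c:8]1[n:7][n:2][o:6][cH:4]1`. O6-C4 forms, N7-C8 forms, and the ring is `C[Si](C)(C)CC[c:8]1[cH:4][o:6][n:2][n:7]1`. This one goes by the name substituted carbon at nitrogen path. In each ring N2 stays between O6 and N7.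

What would someone guess from the drawing alone? The forecaster reasoned that N7 would be the nucleophilic end of the three-atom partner, probably a mistake, since that role usually falls to the oxygen. It reasoned that the alkyne would take up electrons from that partner's occupied orbital into its own empty orbital, which is probably the wrong way round, as that partner is usually the acceptor. The forecaster thought that the alkyl chain would push density toward C4 and, probably wrongly, that the largest coefficient of the empty orbital would sit there; such a push enlarges the occupied orbital's coefficient there instead. It argued that a bond from N7 to C4 should leave positive character on C8, where the chain could give it support, but on its own premise this is a mistake, since a nucleophilic N7 would leave negative character there. By the same mistaken reasoning, a bond from N7 to C8 would put that positive character on C4, with nothing there to help. The forecaster expected that the substituted carbon at oxygen path would have the lower barrier.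

The level is ωB97M-V/def2-TZVP//B3LYP-D3(BJ)/def2-SVP in the gas phase, the energies are given in electronic energy and a barrier is counted from the separated molecules, unless something else is named. As for the two barriers, the blind forecast that the substituted carbon at oxygen path would have the lower barrier does not hold: the barrier in electronic energy above the separated molecules at ωB97M-V/def2-TZVP//B3LYP-D3(BJ)/def2-SVP in the gas phase on the substituted carbon at oxygen path, 27.5 kcal/mol, and that on the substituted carbon at nitrogen path, 28.4 kcal/mol, are about the same. The gap between them deserves its own line on the board. The barrier in electronic energy above the separated molecules at ωB97M-V/def2-TZVP//B3LYP-D3(BJ)/def2-SVP in the gas phase of the substituted carbon at nitrogen path and that of the substituted carbon at oxygen path lie 0.9 kcal/mol apart, which counts as about the same. The substituted carbon at oxygen path and the substituted carbon at nitrogen path lie too close to name a winner.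

We leave that standing and walk along each path to its saddle point. Two kinds of quantity help us there. Charges are IAO charges and bond orders are Wiberg bond orders in the IAO basis, at B3LYP-D3(BJ)/def2-SVP. We ask how far each new bond has come. O6-C8 has made 21% of its change in bond order at the transition state of the substituted carbon at oxygen path, and N7-C4 has made 31% of its change in bond order. Now the crossed-over way, with the same question put to its two new bonds: O6-C4 has made 25% of its change in bond order at the transition state of the substituted carbon at nitrogen path, and N7-C8 has made 30% of its change in bond order. Where does that put the saddle points along their paths? The transition state is early in both paths.

Next we turn to the charges on the two end atoms of the three-atom partner. Take the end that is drawn with the negative charge. For N7, the charge on N7 at the transition state of the substituted carbon at oxygen path, -0.15 e, and that at the transition state of the substituted carbon at nitrogen path, -0.16 e, are about the same. Turning to the oxygen atom, the two paths show O6 with a charge of -0.29 e at the transition state of the substituted carbon at oxygen path and O6 with a charge of -0.27 e at the transition state of the substituted carbon at nitrogen path.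

Each path ends in its own ring of five atoms. For those two rings, the reaction energy in electronic energy between the separate, relaxed molecules of the two sides at ωB97M-V/def2-TZVP//B3LYP-D3(BJ)/def2-SVP in the gas phase on the substituted carbon at nitrogen path, -45.4 kcal/mol, is higher than that on the substituted carbon at oxygen path, -48.0 kcal/mol. One pair of numbers remains for the board, and we read it beside the gap we wrote down before. The barrier in electronic energy above the separated molecules at B3LYP-D3(BJ)/def2-SVP in the gas phase on the substituted carbon at oxygen path, 22.0 kcal/mol, is lower than that on the substituted carbon at nitrogen path, 23.1 kcal/mol.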